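`Nc1nc2ccccc2cc1C[CH2:5][C:2](=[O:4])[N:6]1[CH2:1][C@]2(Cc3cccnc3)CCCO[C@@H]2C[CH2:3]1`

The part that moves is the bond C2-N6, between the carbonyl carbon C2 and the ring nitrogen N6. The molecule is this one: `Nc1nc2ccccc2cc1C[CH2:5][C:2](=[O:4])[N:6]1[CH2:1][C@]2(Cc3cccnc3)CCCO[C@@H]2C[CH2:3]1`. No bond forms or breaks: this is a turn around the carbon-nitrogen bond of a tertiary amide. On the acyl side, C2 carries O4 and the chain through C5, a methylene that leads by way of a further methylene to a quinoline bearing an amino group beside its ring nitrogen. On the other side, N6 sits in a saturated ring fused to an oxygen-containing ring and is flanked by the methylenes C1 and C3; C1 is bonded to a quaternary carbon bearing a pyridylmethyl group, and C3 is bonded to a plain ring methylene. Geometries and energies are those of a neural network potential, OrbMol v2.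

A forecaster saw a note on the starting form, the drawing and the kind of step, and no number. It reasoned that turning the ring out of the amide plane broke the overlap between the nitrogen lone pair and the carbonyl, and that in the gas phase, with no polar medium to stabilise the ground state, a tertiary alkyl amide of this kind carried a moderate barrier. It judged that substitution at the ring nitrogen and crowding at the planar state trimmed that barrier a little, while the amino group on the quinoline, reaching O4 in a folded conformer, gave a hydrogen bond that weakened once the carbonyl lost its amide polarisation, pushing the barrier back up a little. At the saddle point it pictured N6 pyramidalising and the axis losing its partial double bond character and stretching. For the rotamers it looked to the flanks: C1 stood next to the quaternary centre bearing the pyridylmethyl group, which made it the bulkier flank, and C3 was an ordinary methylene. It reasoned that the bulkier flank preferred to face the small oxygen O4 instead of the acyl chain, which put the final form slightly ahead, though only barely, as the branching lay beyond C1, away from the nitrogen. Chain folding added noise, but it committed to a small negative value for the end minus the start.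

The computed path runs from the starting form over a saddle point to the final form. OrbMol v2 approximates ωB97M-V/def2-TZVPD. A full answer takes the energies first and the geometry after. Barriers start from the first minimum, as gas-phase electronic energy. The profile opens with a climb of 21.4 kcal/mol to the saddle point. The barrier belongs to a single initial conformer. On the barrier the forecaster offered 15.5 kcal/mol, which is 5.9 kcal/mol too low. The step ends 4.1 kcal/mol above its start, leaving a return barrier of 17.3 kcal/mol. The forecast of -0.3 kcal/mol for the end minus the start proved 4.4 kcal/mol too low.

For the geometry, follow the flanks C1 and C3 around the axis. The side of O4 is held by C3 in the starting form and by C1 in the final form. The dihedral angle O4-C2-N6-C3 is about 10° in the starting form, 59° at the top of the barrier and about -175° in the final form. The torsion O4-C2-N6-C1 reads -63° at the top of the barrier, against about 180° in the starting form and about 15° in the final form. At the top of the barrier both groups on N6 lean toward O4, one on each face of the carbonyl plane. At the top of the barrier C2-N6 is 1.44 Å; it is 1.36 Å in the starting form and 1.36 Å in the final form. The guess for the axis at the saddle point, 1.45 Å, came out 0.01 Å too long. The angle sum at N6 goes from 360° in the starting form to about 330° at the top of the barrier and to 360° in the final form. C2-O4 is 1.22 Å in the starting form, 1.20 Å at the top of the barrier and 1.22 Å in the final form, and C2-C5 is 1.52 Å in the starting form, 1.50 Å at the top of the barrier and 1.52 Å in the final form. Just one of the two paths over the top was calculated.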